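`CC[N+:9](=[CH2:3])[O-:6].FC[C:5]#[CH:8]>>CC[N:9]1[CH2:3][C:5](CF)=[CH:8][O:6]1`

`c1ccc([N+:9](=[CH2:3])[O-:6])cc1.FC[C:5]#[CH:8]>>FC[C:5]1=[CH:8][O:6][N:9](c2ccccc2)[CH2:3]1`

The two reactions drawn here belong to one class: read from left to right, each is a 1,3-dipolar cycloaddition of a nitrone to an alkyne.

Same in both the ethyl member and the phenyl member: the alkyne partner, the reacting core of the nitrone, and the bond changes. The alkyne has its triple bond between C5 and C8; C8 is the terminal carbon and carries one hydrogen, while C5 carries a fluoromethyl group. The nitrone supplies a three-atom unit. C3 is a methylene end, double-bonded to N9, which bears the formal plus charge; O6 is singly bonded to N9 and bears the formal minus charge. Two bonds form: C3-C5 and O6-C8. No bond breaks as drawn. C3-N9 drops to a single bond, and the triple bond C5-C8 becomes a double bond. The one group changed sits on N9: an ethyl group in the ethyl member, a phenyl ring in the phenyl member. N9 gains no new bond itself, but it is next to C3 and O6, which gain one each. Each product is a neutral five-membered ring running N9, C3, C5, C8, O6 and back to N9, with the fluoromethyl group on C5 and the ethyl or phenyl group on N9.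

The barriers are given in electronic energy, in the gas phase; the zero of both barriers is the separated molecules; a gap is called only where it is larger than 1.0 kcal/mol; the energies at both levels rest on the geometries optimised at B3LYP-D3(BJ)/def2-SVP.

At B3LYP-D3(BJ)/def2-SVP the calculation gives 5.2 kcal/mol for the ethyl member and 2.4 kcal/mol for the phenyl member; the phenyl member's is the lower by 2.8 kcal/mol.

The ethyl member's barrier stands at 11.0 kcal/mol and the phenyl member's at 8.4 kcal/mol at B3LYP-D3(BJ)/def2-TZVP; the gap is 2.6 kcal/mol, and the lower barrier is the phenyl member's.

From B3LYP-D3(BJ)/def2-SVP to B3LYP-D3(BJ)/def2-TZVP the ethyl member's barrier moves by +5.8 kcal/mol and the phenyl member's by +6.0 kcal/mol; the gap between the two, counted as the phenyl member's barrier less the ethyl member's, changes from -2.8 kcal/mol to -2.6 kcal/mol, by 0.2 kcal/mol.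

Taking the counted pairs of the class together, 266 pairs of 274 reactions, the same change of level moves a barrier by 4.9 kcal/mol in the median and a pair's gap by 0.4 kcal/mol, sizes without sign; eight of ten gaps move by 0.8 kcal/mol or less; 183 of the pairs have a gap that is called at B3LYP-D3(BJ)/def2-SVP: at B3LYP-D3(BJ)/def2-TZVP the order is kept in 165 of these, turned round in none and too close to call in 18; this pair is among those counted.

When a further pair of the class is taken up, the estimate of the gap at B3LYP-D3(BJ)/def2-TZVP is the gap at B3LYP-D3(BJ)/def2-SVP, to within 0.8 kcal/mol in eight cases of ten; against a gap's 0.4 kcal/mol, a barrier's own median move is 4.9 kcal/mol: twice as much or more; these numbers leave aside how near either level comes to the truth.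

This pair's own move of the gap, 0.2 kcal/mol, lies within the 0.8 kcal/mol that covers eight cases of ten; and the order stands: the lower barrier is the phenyl member's at B3LYP-D3(BJ)/def2-SVP and at B3LYP-D3(BJ)/def2-TZVP.

How often such an estimate holds was counted on some computed cases of the class; for further cases it may hold less often.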